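Which bonds are made and broken in the step `CC[C:3]1=[CH:2][CH2:7][N:9]=[N:1][C@H:8]1c1ccccc1>>CC/[C:3]([CH:2]=[CH2:7])=[CH:8]\c1ccccc1.[N:9]#[N:1]`? The step drawn here, read from left to right, is a retro-Diels-Alder loss of dinitrogen from a 3,6-dihydropyridazine to a diene. Two bonds break, C7-N9 and C8-N1, and no bond forms between atoms that were apart in the reactant. The other changes lie in bonds that already exist. C7-C2 rises to a double bond, C3-C8 rises to a double bond, and C2-C3 drops to a single bond. N1-N9 rises to a triple bond, and the two nitrogens leave as the separate molecule `[N:9]#[N:1]`. The reactant `CC[C:3]1=[CH:2][CH2:7][N:9]=[N:1][C@H:8]1c1ccccc1` holds a ring of six atoms: C3, C2, C7, N9, N1 and C8. C7 is a methylene carbon. C8 is a stereocentre that bears a phenyl group and one hydrogen. C3 bears an ethyl group, and C2 bears one hydrogen. The product `[CH2:7]=[CH:2]/[C:3](=[CH:8]/c1ccccc1)CC` is an open chain of four carbons, C7, C2, C3 and C8, with a terminal methylene at C7 and the phenyl group at the other end, on C8. Across the C3-C8 double bond as drawn, the ethyl and phenyl groups stand on the same side. A solvent model enters by single points alone, on the geometries optimised in the gas phase; as its zero a barrier has the reactant at its lowest located minimum; the barriers told here are electronic energies, all at B3LYP-D3(BJ)/def2-SVP. For this step the calculation gives a barrier of 9.2 kcal/mol in the gas phase and of 9.9 kcal/mol in a conductor-like polarizable continuum model of toluene; that makes a shift of +0.7 kcal/mol. In the class as counted, 345 steps, the median shift of the barrier is +1.0 kcal/mol; eight of ten lie between +0.5 kcal/mol and +1.2 kcal/mol; this step, itself counted, lies within that span. Should a further step of the class come up, the barrier in the conductor-like model of toluene is estimated as the one in the gas phase plus 1.0 kcal/mol, the margin being 0.5 kcal/mol (so far does the span reach from its median); no error of a continuum model is in that margin, only the spread of the shift. For the step at hand, 9.2 kcal/mol plus 1.0 kcal/mol gives 10.2 kcal/mol; computed in the conductor-like model of toluene, the barrier is 9.9 kcal/mol; the two lie 0.3 kcal/mol apart, inside the margin; without the 1.0 kcal/mol of the rule the gap is 0.7 kcal/mol.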